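A methyl group and an ethylsulfonyl group sit on the two carbons that react in `C[C:9]#[N+:6][O-:5].CCS(=O)(=O)[C:4]#[N:3]>>CCS(=O)(=O)[c:4]1[o:5][n:6][c:9](C)[n:3]1`. As drawn, from left to right, this step is a 1,3-dipolar cycloaddition of a nitrile oxide to a nitrile. The nitrile oxide is `C[C:9]#[N+:6][O-:5]`. Its methyl group is attached to C9, C9 is joined to N6 by a triple bond, and N6 is joined to O5 by a single bond. As drawn, N6 carries a formal plus charge and O5 a formal minus charge. O5 has N6 as its one neighbour, and N6 has no substituent of its own. The nitrile is `CCS(=O)(=O)[C:4]#[N:3]`. Here C4 is joined to N3 by a triple bond and to the sulfur of the ethylsulfonyl group by a single bond. That sulfur also bears an ethyl group and two oxygens, each drawn with a double bond. N3 is the end of the molecule and has no substituent.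

Two bonds form, and each one joins an end of the nitrile oxide to an atom of the nitrile. C9-N3 forms, a new bond from the carbon of the nitrile oxide to the nitrogen of the nitrile. O5-C4 forms, a new bond from the oxygen of the nitrile oxide to the carbon of the nitrile. Neither C9-N6 nor N3-C4 remains a triple bond, and the formal charges on N6 and O5 are absent from the drawn product. That product, `CCS(=O)(=O)[c:4]1[n:3][c:9](C)[n:6][o:5]1`, has a new ring through C4, O5, N6, C9 and N3. In this ring O5 bears both N6 and C4, N3 bears both C9 and C4, C4 keeps the ethylsulfonyl group and C9 keeps the methyl group.

Both barriers count from the separated molecules, at B3LYP-D3(BJ)/def2-SVP in the gas phase, with geometries and harmonic frequencies of that level; in this class two molecules meet at the saddle point. Vibrations keep half a quantum each even at absolute zero: the zero-point energy; its change on the way to the saddle point goes into the barrier. 4.1 kcal/mol in electronic energy, 5.1 kcal/mol with zero-point energy: a correction of +1.0 kcal/mol. 56 reactions counted for the class: a median correction of +0.7 kcal/mol, four in five between +0.4 kcal/mol and +1.2 kcal/mol. What to try on a further reaction of the class: add 0.7 kcal/mol, allow a margin of 0.5 kcal/mol; at least four cases in five stayed inside that. For this reaction the sum is 4.8 kcal/mol, the computed barrier 5.1 kcal/mol: a gap of 0.3 kcal/mol, inside the margin.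

How often such an estimate holds was counted on some computed cases of the class; for further cases it may hold less often.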